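What does a reader with nothing but the two drawn molecules think of first? The forecaster pictured the reacting atoms closing into a ring and expected a costly motion. The forecaster reasoned that two sigma bonds would have to be given up in one movement. It reasoned that the return would be meagre, since a carbonyl pi bond and its conjugation with the vinyl group should be forfeited as well. The forecaster judged the carbonyl oxygen a poor base for an aliphatic hydrogen. It thought that neither the amino group nor the surroundings would help. The forecaster concluded that the barrier should lie where unassisted thermal eliminations from ethers lie. The forecaster argued that a reaction costing energy should have a saddle point looking like the products. It expected the carbon-oxygen bond of the ethyl group to be largely gone there, and it expected the hydrogen to have moved a good way off its carbon.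

Who is who has to be fixed before anything can be checked: partner A is `C=C(C)[C:7](=[O:1])O`, which bears O1 and C7, and partner B is `[CH3:9][CH2:6][O:3]N`, which bears O3, C6, H9 and C9. As drawn, O3-C7 forms and H9-O1 forms, while C9-H9 breaks and C6-O3 breaks; ethene leaves. The reacting atoms H9, O1, C7, O3, C6 and C9 form a ring of six at the transition state.

Where does the hydrogen stand at the saddle point? The optimised structure starts from a C9-H9 distance of 1.10 Å at the reactant end of the path and reaches a C9-H9 distance of 1.30 Å at the transition state. The forecast of 1.40 Å for C9-H9 was 0.10 Å too long, which counts as a hit. And the bond from the ethyl carbon to oxygen? It begins with a C6-O3 distance of 1.42 Å at the reactant end of the path, and the saddle point has a C6-O3 distance of 1.96 Å at the transition state. On that distance, the forecast of 2.05 Å for C6-O3 was 0.09 Å too long, which counts as a hit. The two new contacts appear as an O3-C7 distance of 1.60 Å and an H9-O1 distance of 1.34 Å.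

Which motion carries the system over the top? The calculation finds a single imaginary frequency of 1134i cm-1; within it, H9-O1 makes up 51% of the stretching of the four forming and breaking bonds in the imaginary mode, and C9-H9 makes up 46% of the stretching of the four forming and breaking bonds in the imaginary mode.

How high is the pass? A convention is needed before any energy means something: the level is ωB97M-V/def2-TZVP//B3LYP-D3(BJ)/def2-SVP in the gas phase and the energies are given in electronic energy, unless something else is named; a barrier is counted from the complex of the two partners. Splitting the climb between the molecules, the electronic distortion energy of partner B at B3LYP-D3(BJ)/def2-SVP in the gas phase, 57.5 kcal/mol, is larger than that of partner A, 36.4 kcal/mol. Against this stands an electronic interaction energy of -35.7 kcal/mol between the two distorted partners at the transition state at B3LYP-D3(BJ)/def2-SVP in the gas phase. The climb itself comes out as a barrier in electronic energy above the complex of the two partners at ωB97M-V/def2-TZVP//B3LYP-D3(BJ)/def2-SVP in the gas phase that comes to 69.3 kcal/mol. The blind forecast of 55.0 kcal/mol for the barrier in electronic energy above the complex of the two partners at ωB97M-V/def2-TZVP//B3LYP-D3(BJ)/def2-SVP in the gas phase was 14.3 kcal/mol too low.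

How far along does the saddle point lie? Lengths alone leave that open, and a measure has to be named: charges are IAO charges and bond orders are Wiberg bond orders in the IAO basis, at B3LYP-D3(BJ)/def2-SVP. By that measure O3-C7 stands at 69% of its change in bond order at the transition state, and H9-O1 stands at 42% of its change in bond order. For the breaking pair, C9-H9 stands at 48% of its change in bond order, and C6-O3 stands at 59% of its change in bond order. On average the four forming and breaking bonds stand at 54% of their change in bond order. As to the place of the saddle point on the path, the blind forecast that the transition state would be late does not hold: the transition state is central.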